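How high is the barrier when this ring leaves its chair? Start with the drawing.

`C(C)CCc1n(Cc2cnc(-c3ccccc3-c3n[nH]nn3)cc2)c([n:6]([C@H:2]2[C@@H:5]([CH2:8][CH2:1][CH2:9][C@@H:4]2[CH3:3])[CH3:7])c1)=O`

What happens here is a cyclohexane ring moving out of its chair. The moving part is the carbocycle C2-C5-C8-C1-C9-C4. C2 bears N6 of an imidazolone ring, C4 bears the methyl group C3, and C5 bears the methyl group C7. A butyl chain sits on the imidazolone ring, and its other nitrogen bears a methylene group leading to a pyridine, a benzene ring and a tetrazole. In the chair, N6 on C2 is equatorial, C7 on C5 is equatorial and C3 on C4 is equatorial. The source of energies and coordinates is OrbMol v2, which is a neural network potential.

The forecaster read the chair as the best arrangement available and concluded that leaving it relieved no axial contact, which made the parent ring's cost the baseline. The flat ring on N6 was gauche to both methyl groups, and the forecaster judged that this strain, already present in the chair, would partly offset any new penalty. In a twist-boat, the forecaster reasoned, the torsions around C2-C4 and C2-C5 could not both open, yet the ring would probably choose a twist that kept its groups nearly pseudo-equatorial, leaving a small net change, perhaps slightly upward. At the barrier, the forecaster pictured a nearly eclipsed segment at the C8, C1, C9 end, away from the substituents, which held the value near the parent's. The carbonyl side of the flat ring was expected to rotate a little to ease its contact with the methyl groups, while the butyl, pyridine and tetrazole portions were taken for spectators. The forecaster settled on a barrier slightly above the parent ring's and an end state near the parent's.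

The two minima are a chair and a twist-boat. Barriers count from the starting form, as gas-phase electronic energy, save where noted. The path crosses an 11.5 kcal/mol barrier in electronic energy. The path was followed from one starting conformer. The guess of 11.2 kcal/mol for the barrier in electronic energy turned out 0.3 kcal/mol too low. The path also carries a free energy barrier of 11.9 kcal/mol at 298 K (low modes treated after Grimme). The potential stands in for ωB97M-V with def2-TZVPD. The step ends 5.8 kcal/mol above its start in electronic energy. The guess for the end minus the start in electronic energy, 6.0 kcal/mol, was 0.2 kcal/mol too high. In free energy at 298 K, the end minus the start is 6.1 kcal/mol. The end form faces a barrier of 5.7 kcal/mol in electronic energy for the way back. The total pucker of the ring reads 0.59 Å at the top, against 0.58 Å in the chair and 0.80 Å in the twist-boat. This is the first leg of a ring inversion; the way on to the other chair was not computed.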